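How far is the barrier of a step like this one corrected between two ways of stating it, and what margin do I keep on a further step of its kind?

Start with the drawing, `N[O:3][CH3:2].C[C:6](C)=[CH:9]O>>C[C:6](C)([O:3]N)[C@H:9](O)[CH3:2]`, and with what sits on each reacting atom. In `[CH3:2][O:3]N`, oxygen O3 stands between the methyl carbon C2, with its three hydrogens, and an amino group. The partner `C[C:6](C)=[CH:9]O` is an enol: a double bond joins C6 and C9, C6 carries two methyl groups and no hydrogen, and C9 carries a hydroxyl group and one hydrogen. Both molecules are neutral as drawn. A carbon-carbon bond forms, a carbon-oxygen bond forms, a carbon-oxygen bond breaks and a carbon-carbon double bond becomes a single bond: this pattern the step shares with the other members of its class, steps that start from two molecules, all from a public data set, all recomputed at one level. Of a structure only the changing bonds, and which of them have an atom in common, decide on membership; 10 non-hydrogen atoms is the largest member's size.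

On the labelled atoms, two bonds form, C2-C9 and O3-C6, and one breaks, C2-O3. C6-C9 drops to a single bond. At the saddle point C2, O3, C6 and C9 are the reacting atoms, and they form a ring of four atoms. In the product, `[CH3:2][C@@H:9](O)[C:6](C)(C)[O:3]N`, C6 bears two methyl groups and the oxygen O3, which keeps its amino group; C9 bears the hydroxyl group, one hydrogen and the methyl carbon C2. C9 is now a stereocentre, drawn with one configuration.

Both barriers count from the separated molecules, at B3LYP-D3(BJ)/def2-SVP, with geometries and harmonic frequencies of that level, as ideal gases at 298.15 K and 1 atm each; in this class two molecules meet at the saddle point. To the electronic barrier are added the changes in zero-point energy and thermal enthalpy and the entropy term, which is minus the temperature times the change in entropy. For this step the calculation gives 68.1 kcal/mol in electronic energy and 78.9 kcal/mol in free energy: its correction is +10.8 kcal/mol. Two molecules become one unit at the saddle point, so free motion turns into vibration: the entropy term alone comes to +12.5 kcal/mol. +12.6 kcal/mol is the median correction over 170 of the class's steps, and +9.8 kcal/mol to +14.2 kcal/mol holds four in five of them; the step told here lies inside that range. An estimate for a further step of the class: its electronic barrier and 12.6 kcal/mol on top, give or take 2.8 kcal/mol; at least four counted steps in five bear that out. 68.1 kcal/mol plus 12.6 kcal/mol makes 80.7 kcal/mol; computed: 78.9 kcal/mol; the gap, 1.8 kcal/mol, lies inside the margin. B3LYP-D3(BJ)/def2-SVP puts this step's electronic barrier too low: on the same geometries ωB97M-V/def2-TZVP gives 77.9 kcal/mol.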